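Let us start with what is on the board, before anyone talks about energies. We draw `COC(=O)[N:7]=[N+:9]=[N-:8]`, an azide whose three nitrogens run in a chain. N7 carries the ester group, N9 sits in the middle, and N8 is the bare end of the chain. Beside it we draw `c1ccc(C[C:2]#[CH:4])nc1`, an alkyne with two unlike ends. C4 carries one hydrogen. C2 carries a methylene, and that methylene links it to a pyridine ring, at the ring carbon next to the ring nitrogen. We will call this whole substituent the pyridylmethyl arm. So the ester group sits directly on one reacting nitrogen, and the arm sits directly on one reacting carbon.

Each end of the azide has to find an end of the alkyne, and there are two ways to pair them. We write the pairing that brings the two substituted atoms together as `COC(=O)[N:7]=[N+:9]=[N-:8].c1ccc(C[C:2]#[CH:4])nc1>>COC(=O)[n:7]1[n:9][n:8][cH:4][c:2]1Cc1ccccn1`. Here N7-C2 forms and N8-C4 forms, and the product carries its ester group and its arm on neighbouring ring atoms. That is the substituted carbon at substituted nitrogen path. The other pairing is `COC(=O)[N:7]=[N+:9]=[N-:8].c1ccc(C[C:2]#[CH:4])nc1>>COC(=O)[n:7]1[n:9][n:8][c:2](Cc2ccccn2)[cH:4]1`. Here N7-C4 forms and N8-C2 forms, and the ring carbon with the hydrogen stands beside the ester-bearing nitrogen. That is the substituted carbon at terminal nitrogen path. Either way the product holds a five-membered ring of three nitrogens and two carbons.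

What would one say from the drawings alone? The forecaster reasoned that the ester group would lower the empty orbital of the azide. It expected the filled alkyne orbital to be largest on C4 and the empty azide orbital to lean toward N8. It reasoned that this pairing would tilt things toward the substituted carbon at substituted nitrogen path. It judged that this bias would be small with only a saturated methylene as donor. The forecaster argued that bonding C2 to N7 would force the arm and the ester group into adjacent positions. It reasoned that sending C2 to N8 would remove that contact. The forecaster expected that this relief would outweigh the weak orbital bias and that the substituted carbon at terminal nitrogen path would have the lower barrier.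

The setting, unless another is named: electronic energy, ωB97M-V/def2-TZVP//B3LYP-D3(BJ)/def2-SVP, the gas phase, with a barrier measured from the separated molecules. The blind forecast that the substituted carbon at terminal nitrogen path would have the lower barrier does not hold: the barrier in electronic energy above the separated molecules at ωB97M-V/def2-TZVP//B3LYP-D3(BJ)/def2-SVP in the gas phase on the substituted carbon at terminal nitrogen path, 21.4 kcal/mol, and that on the substituted carbon at substituted nitrogen path, 21.1 kcal/mol, are about the same.

Now we walk each path to its saddle point, and we keep the board in two columns, the left one for the path we drew at the start and the right one for the other. Bond orders are Wiberg bond orders in the IAO basis and charges are IAO charges, at B3LYP-D3(BJ)/def2-SVP. Each column has two new bonds to measure. In the left column, N7-C2 at the transition state of the substituted carbon at substituted nitrogen path, 2.23 Å, is longer than N8-C4, 2.11 Å. In the right column, N7-C4 at the transition state of the substituted carbon at terminal nitrogen path, 2.18 Å, and N8-C2, 2.17 Å, are about the same, and N8-C2 and N7-C4 are about equally far along at the transition state of the substituted carbon at terminal nitrogen path. How far has each system travelled from the separated molecules? The transition state is early in both paths.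

With those geometries up, we return to the energies. The barrier in electronic energy above the separated molecules at ωB97M-V/def2-TZVP//B3LYP-D3(BJ)/def2-SVP in the gas phase of the substituted carbon at substituted nitrogen path and that of the substituted carbon at terminal nitrogen path lie 0.3 kcal/mol apart, which counts as about the same. The substituted carbon at substituted nitrogen path and the substituted carbon at terminal nitrogen path lie too close to name a winner.

Next we write charges under the atoms. The two paths are about the same in the charge on N7 and the charge on N8, all at the transition state. The two alkyne carbons get their own line in each column. Keep in mind which partner each carbon has: on the left C2 meets N7 and C4 meets N8, and on the right C4 meets N7 and C2 meets N8. The left column has a charge of 0.04 e on C2 at the transition state of the substituted carbon at substituted nitrogen path and a charge of -0.22 e on C4. The right column has a charge of -0.18 e on C4 at the transition state of the substituted carbon at terminal nitrogen path and a charge of -0.03 e on C2.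

What about the far side of the saddle points, the two ring products? The reaction energy in electronic energy between the separate, relaxed molecules of the two sides at ωB97M-V/def2-TZVP//B3LYP-D3(BJ)/def2-SVP in the gas phase on the substituted carbon at terminal nitrogen path, -67.6 kcal/mol, and that on the substituted carbon at substituted nitrogen path, -67.0 kcal/mol, are about the same.

The board still has room for one more pair of barriers, and here the barrier in electronic energy above the separated molecules at B3LYP-D3(BJ)/def2-SVP in the gas phase on the substituted carbon at substituted nitrogen path, 13.3 kcal/mol, is lower than that on the substituted carbon at terminal nitrogen path, 14.6 kcal/mol.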